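Which groups sit on the reacting atoms? On the left of the arrow stands `[CH:7]#[N+:6][NH-:1]`, a chain of three atoms with no carbon group at either end: C7 bears one hydrogen, N1 bears one hydrogen and the formal negative charge, and N6 between them bears the formal positive charge. Beside it stands `C[Si](C)(C)O[CH:2]=[CH2:4]`. Its double bond joins C2 and C4. C2 bears one hydrogen and an oxygen, and that oxygen is bonded to a silicon atom carrying three methyl groups. C4 is a methylene end with two hydrogens.

What stands on the right of the arrow? The product is `C[Si](C)(C)O[C@H:2]1[CH:7]=[N:6][NH:1][CH2:4]1`.

As drawn, from left to right, this step is a 1,3-dipolar cycloaddition of a nitrile imine to an alkene.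

Which atoms meet? The labels pair the two ends of the chain with the two ends of the double bond. The C7-C2 bond forms between the carbon end of the chain and the oxygen-bearing carbon of the alkene. The N1-C4 bond forms between the nitrogen end of the chain and the methylene end.

What becomes of the multiple bonds? C7-N6, drawn triple, drops to a double bond. C2-C4 drops to a single bond. The link between the two nitrogens is drawn single on both sides of the arrow.

What is new in the product? The two new bonds close a five-membered ring, and the formal charges are gone. N1 keeps its hydrogen, the silicon group stays on its oxygen, and C2 is now a stereocentre, drawn in one configuration.

On geometries from B3LYP-D3(BJ)/def2-SVP throughout: electronic energies in the gas phase, with barriers from the separated molecules.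

12.3 kcal/mol at M06-2X/def2-TZVP, 11.0 kcal/mol at ωB97M-V/def2-TZVP: this step's barrier moves by -1.3 kcal/mol between the two.

Among the 173 steps of its class computed alike the median move is -1.2 kcal/mol; between -1.7 kcal/mol and -0.7 kcal/mol lie eight of ten: this step lies inside that span.

What to allow for on a next step of this class computed alike: 0.5 kcal/mol around the barrier at M06-2X/def2-TZVP with the class's median added, as in eight of ten or more of these steps.

For this step too the sum came within the allowance: 11.1 kcal/mol, 0.1 kcal/mol from its barrier at ωB97M-V/def2-TZVP; taken as it is, the barrier at M06-2X/def2-TZVP misses that at ωB97M-V/def2-TZVP by 1.3 kcal/mol; this step is itself among the 173 steps counted.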